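Notes to self on the cycloaddition `COC(=O)[CH:4]=[N+:8]=[N-:3].FC(F)(F)[C:2]#[CH:7]>>COC(=O)[C@H:4]1[N:8]=[N:3][C:2](C(F)(F)F)=[CH:7]1`.

Bonds that change: C4-C7 forms and N3-C2 forms. Those are the two new bonds. Nothing is broken outright as drawn. C7-C2 is a triple bond in the alkyne and drops to a double bond in the product. C4-N8 is drawn double in the diazo compound and drops to a single bond.

Who is who. The diazo partner is `COC(=O)[CH:4]=[N+:8]=[N-:3]`. C4 carries the ester group and one hydrogen, N8 is the middle nitrogen with the formal positive charge, and N3 is the terminal nitrogen with the formal negative charge. The alkyne is `FC(F)(F)[C:2]#[CH:7]`. C2 carries the trifluoromethyl group and C7 is the end with the hydrogen. So the carbon end of the diazo unit goes to the unsubstituted alkyne carbon, and the terminal nitrogen goes to the carbon with the trifluoromethyl group. The product `COC(=O)[C@@H:4]1[CH:7]=[C:2](C(F)(F)F)[N:3]=[N:8]1` has a five-membered ring, and C4 ends up as a stereocentre with four different neighbours. At the saddle point the reacting atoms C4, N8, N3, C2 and C7 form a ring of five atoms, and the ester carbonyl group is s-trans to the reacting C4-N8 double bond.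

Questions for the walk along the path. How high is the barrier? Where on the path does the transition state lie? How many stages does the path have? Where does each of the two new bonds reach the midpoint of its change?

Conventions, once: the bond orders are of Wiberg's kind, in the IAO basis and the charges are IAO charges. Also, energies are given in electronic energy at B3LYP-D3(BJ)/def2-SVP in the gas phase, unless something else is named, and a barrier is counted from the complex of the two partners.

Start on the reactant side and look at the two gaps that have to close, between C4 and C7 and between N3 and C2. In the calculation, at 25% of the stretch of the path in which the bonds change the electronic energy at B3LYP-D3(BJ)/def2-SVP in the gas phase is 18.0 kcal/mol above the complex of the two partners, with C4-C7 at 2.31 Å (bond order 0.21), N3-C2 at 2.39 Å (0.16).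

Next thing to locate is the top of the profile. Computed, the transition state comes at 33% of the stretch of the path in which the bonds change. On the character of that point, judged by how far the bond changes have come, the transition state is early. The height there comes out as a 19.0 kcal/mol barrier in electronic energy above the complex of the two partners at B3LYP-D3(BJ)/def2-SVP in the gas phase. A single-point energy on the same geometry gives a 20.1 kcal/mol barrier in electronic energy above the complex of the two partners at ωB97M-V/def2-TZVP//B3LYP-D3(BJ)/def2-SVP in the gas phase.

Now the number of stages: the path has a single stage.

For the two new bonds one at a time, C4-C7 reaches half of its change at 45% of the stretch of the path in which the bonds change. For the other one, N3-C2 reaches half of its change at 56% of that stretch.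

Finally a point on the product side, where the things to check are the same two distances, their bond orders, and the sign of the energy. There, at 75% of the stretch of the path in which the bonds change the electronic energy at B3LYP-D3(BJ)/def2-SVP in the gas phase is 10.3 kcal/mol below the complex of the two partners, with C4-C7 at 1.65 Å (bond order 0.90), N3-C2 at 1.87 Å (0.75).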